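A: The forecaster could see the structures, the bonds that change, the level and the medium. It could see no number of the calculation.

B: Show me the step.

A: `[Br:5][CH2:2]CCC[N:3](C1CCCCCCC1)CC([C@@H]1CC[C@]([C@@H](C1)C(=C)C)(C=C)C)=C>>C1CCCCCCC1[N+:3]1(CC(=C)[C@H]2C[C@@H](C(C)=C)[C@](C)(C=C)CC2)CCC[CH2:2]1.[Br-:5]`

B: What can anyone read off that?

A: What happens here is a displacement of bromide by an amine of the same chain, which closes a ring. N3 bears three carbon groups: a cyclooctyl ring, a methylene joined to an alkene carbon, and a four-carbon chain whose terminal carbon is C2, which holds Br5. N3-C2 forms and C2-Br5 breaks. The product has a five-membered ring with a formal positive charge on nitrogen, beside a bromide anion.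

B: What did the forecaster make of that charge?

A: The forecaster reasoned that a neutral molecule would become a charge-separated pair. It thought that in the gas phase only the attraction within the pair would stabilise that separation.

B: Was anything expected to help?

A: It expected bromide to be a good leaving group and C2 to be an unhindered methylene. It also expected the short tether to bend the nitrogen-carbon-bromine angle somewhat, at a small cost in overlap. The forecaster judged these factors together and arrived at one figure for the barrier.

B: And the geometry?

A: It expected the carbon-bromine bond to be considerably stretched at the transition state, and it expected the forming nitrogen-carbon bond to be only moderately longer than in the product.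

B: Now the calculation. What kind of numbers are these?

A: Behind coordinates and energies stands OrbMol v2 (a neural network potential). Barriers count from the reactant-side minimum, as gas-phase electronic energy.

B: How high does the barrier lie?

A: The calculation arrives at a barrier of 28.9 kcal/mol. The blind forecast of 25.0 kcal/mol for the barrier lies 3.9 kcal/mol under the calculated value. The barrier belongs to one starting conformer.

B: And the overall energy of the step?

A: Here the step comes with a reaction energy that comes to 9.0 kcal/mol between the two end minima, the products lying together as an ion pair.

B: What about the bonding at the transition state?

A: GFN2-xTB yielded the Wiberg bond orders. The optimised saddle point has a bond order of 0.33 for N3-C2 in the transition structure and a bond order of 0.54 for C2-Br5.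

B: Now the distances, with N3-C2.

A: The product carries N3-C2 measuring 1.53 Å in the path's last minimum, and the saddle point shows N3-C2 at 2.05 Å in the transition structure. The guess of 2.05 Å for N3-C2 is exactly the calculated value.

B: And C2-Br5?

A: The reactant has C2-Br5 at 1.95 Å at the path's reactant end, and the saddle point shows C2-Br5 of length 2.51 Å at the saddle point. The forecast of 2.60 Å for C2-Br5 is 0.09 Å longer than the calculated value. The potential imitates ωB97M-V with def2-TZVPD. The reaction energy is uphill only because nothing solvates the ions in the gas phase: in a polar solvent such a ring closure runs downhill, to the ammonium salt.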